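Which bonds carry the motion at the saddle point of this step, the two new carbon-carbon bonds or the two ring bonds to nitrogen? Start from the drawing: `F[c:8]1nc[cH:1][n:7][n:2]1.COc1cccc(C[C:6]#[CH:9])c1>>COc1cccc(C[c:6]2[c:8](F)nc[cH:1][cH:9]2)c1.[N:7]#[N:2]`. As drawn, from left to right, this step is a Diels-Alder reaction of a triazine or pyridazine with an alkyne in which dinitrogen leaves in the same kinetic step. From the saddle point the path followed at this level leads down to the aromatic ring and dinitrogen and passes the bicyclic adduct's geometry without stopping at a minimum. For my own bookkeeping, partner A is `F[c:8]1nc[cH:1][n:7][n:2]1`, which bears C1, N2, N7 and C8, and partner B is `[CH:9]#[C:6]Cc1cccc(OC)c1`, which bears C6 and C9.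

Reading the labels: C8 carries the fluorine and is bonded to N2 and to the other ring nitrogen. C1 carries a hydrogen and is bonded to N7. C6 carries the methylene linked to the methoxy-substituted benzene ring, and C9 carries the terminal hydrogen. C8-C6 and C1-C9 form. C8-N2 and N7-C1 break, and N2 and N7 leave as dinitrogen. Open questions for later me: do the new bonds and the ring bonds to nitrogen change in one go? Which partner hands over electrons, and what does each partner pay to bend?

Geometry comes next. The optimised saddle point has 2.27 Å for C8-C6 and 2.07 Å for C1-C9 and 1.37 Å for C8-N2 and 1.39 Å for N7-C1 at the transition state. For the ring bonds, the starting molecule has C8-N2 measuring 1.32 Å at the reactant end of the path and N7-C1 measuring 1.33 Å. For the new bonds, the finished ring has C8-C6 measuring 1.41 Å at the product end of the path and C1-C9 measuring 1.40 Å.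

Before I talk about progress: bond orders are Wiberg bond orders in the IAO basis and charges are IAO charges, at B3LYP-D3(BJ)/def2-SVP. How far has each bond come? C8-C6 stands at 22% of its change in bond order at the transition state, and C1-C9 stands at 28% of its change in bond order. C8-N2 stands at 14% of its change in bond order, and N7-C1 stands at 17% of its change in bond order. The four forming and breaking bonds have made 20% of their change in bond order on average, and the transition state is early. As for the sequence, along the path C1-C9 changes before C8-N2, and along the path C8-C6 changes before N7-C1. Along the path N7-C1 and C8-N2 change together. As for the overall shape, the path runs in two stages through a single transition state, with no minimum between them.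

Back to the opening question. The saddle point has a single imaginary frequency of 519i cm-1. C1-C9 makes up 55% of the stretching of the four forming and breaking bonds in the imaginary mode, and C8-C6 makes up 42% of the stretching of the four forming and breaking bonds in the imaginary mode. C8-N2 makes up 1% of the stretching of the four forming and breaking bonds in the imaginary mode, and N7-C1 makes up 2% of the stretching of the four forming and breaking bonds in the imaginary mode.

Now the energies: unless the sentence names something else, read every energy as electronic energy at ωB97M-V/def2-TZVP on geometries from B3LYP-D3(BJ)/def2-SVP in the gas phase and every barrier as measured from the separated molecules. Which way do the electrons go? Partner B has given up 0.08 e of charge at the transition state, and partner A has taken up 0.08 e of charge at the transition state. On the orbital side, the gap from the HOMO of partner B to the LUMO of partner A at B3LYP-D3(BJ)/def2-SVP, 3.4 eV, is smaller than the gap from the HOMO of partner A to the LUMO of partner B at B3LYP-D3(BJ)/def2-SVP, 6.9 eV. What does the bending cost? The electronic distortion energy of partner A at B3LYP-D3(BJ)/def2-SVP in the gas phase, 23.3 kcal/mol, is larger than that of partner B, 14.3 kcal/mol. Next comes an electronic interaction energy of -20.6 kcal/mol between the two distorted partners at the transition state at B3LYP-D3(BJ)/def2-SVP in the gas phase.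

How high is the climb? The calculation arrives at a barrier of 22.6 kcal/mol above the separated molecules, in electronic energy at ωB97M-V/def2-TZVP//B3LYP-D3(BJ)/def2-SVP in the gas phase. And where does the step end? It ends at a reaction energy that comes to -102.3 kcal/mol between the separate, relaxed molecules of the two sides, in electronic energy at ωB97M-V/def2-TZVP//B3LYP-D3(BJ)/def2-SVP in the gas phase.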